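Looking at `C/[N:1]=[N+:4](\C)[N-:2]C(=O)C(F)(F)F.CO[C:7](C)=[CH2:8]>>CO[C@@:7]1(C)[N:1](C)[N:4](C)[N:2](C(=O)C(F)(F)F)[CH2:8]1`, the forecaster reasoned from the methoxy group on C7. That group should push electron density onto C8, and C8 should be the nucleophilic end. As drawn, from left to right, this step is a 1,3-dipolar cycloaddition of an azimine to an alkene. Partner A is `C/[N:1]=[N+:4](\C)[N-:2]C(=O)C(F)(F)F`, which bears N1, N2 and N4, and partner B is `[CH2:8]=[C:7](C)OC`, which bears C7 and C8.

What does the drawing itself settle? In partner A, N4 stands in the middle with a formal positive charge and a methyl group, N1 carries a methyl group, and N2 carries the formal negative charge and the trifluoroacetyl group. In partner B, C8 is a methylene end, and C7 carries the methoxy group and a methyl group. Two new bonds form, N1-C7 and N2-C8, while N1-N4 drops to a single bond and C7-C8 drops to a single bond. The product is drawn with a five-membered ring of three nitrogens and two carbons. The drawing leaves open what has to be known next: how the two new bonds share the work, how far they have come at the saddle point, and how high that point lies.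

The forecaster judged partner A to be a fairly electrophilic dipole, with the trifluoroacetyl group on N2 withdrawing density and a positive charge on N4. It reasoned that partner B would donate into partner A and that the bond to C8 would form ahead of the other. Bond formation at C8 should push positive character onto C7, where the methoxy oxygen should stabilise it. That stabilisation should let N1-C7 lag, and the forecaster thought the two groups on C7 would reinforce the lag as they met the methyl-bearing N1. The forecaster expected N2-C8 to be clearly shorter than N1-C7 at the transition state. The forecaster reasoned that the transition state would be early, because the short bond would be only moderately formed and the long one barely begun. The forecaster expected the match between the two partners to lower the barrier, and it expected the trifluoroacetyl group to raise it somewhat by damping the nucleophilicity of N2.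

Does the calculation find one saddle point or several? The saddle point found has a single imaginary frequency of 357i cm-1, and the path has a single stage.

The next thing to check is the bond at the carbon carrying the methoxy group. The optimised structure has N1-C7 measuring 2.13 Å at the transition state. The forecast of 2.45 Å for N1-C7 was 0.32 Å too long. What of the other end of the dipole, the bond to the methylene carbon? The saddle point shows N2-C8 measuring 2.09 Å. The forecast of 2.10 Å for N2-C8 was 0.01 Å too long, which counts as a hit. Side by side, N2-C8 at the transition state, 2.09 Å, is shorter than N1-C7, 2.13 Å. For a yardstick, the path ends with N1-C7 measuring 1.46 Å at the product end of the path and N2-C8 measuring 1.46 Å.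

A length says how close two atoms stand, and it leaves open how much bond exists between them. That question needs bond orders. By bond order is meant the Wiberg bond order in the IAO basis, by charge the IAO charge, at B3LYP-D3(BJ)/def2-SVP. In the calculation, the bond order of N1-C7 at the transition state, 0.37, and that of N2-C8, 0.38, are about the same. And the bonds that start out double? The saddle point has N1-N4 with a bond order of 1.28 at the transition state and C7-C8 with a bond order of 1.36. The imaginary mode offers a further check: N1-C7 makes up 56% of the stretching of the two forming bonds in the imaginary mode, and N2-C8 makes up 44% of the stretching of the two forming bonds in the imaginary mode. Measured along the path, N1-C7 stands at 38% of its change in bond order at the transition state, and N2-C8 stands at 39% of its change in bond order. N2-C8 and N1-C7 are about equally far along at the transition state, with a synchronicity of 0.99 at the transition state. On average the two forming bonds stand at 39% of their change in bond order at the transition state. The blind forecast that the transition state would be early holds: the saddle point is early.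

Has charge moved between the partners by that point? Partner B has given up 0.17 e of charge at the transition state, and partner A has taken up 0.17 e of charge at the transition state. The atom C8 carries a charge of -0.43 e on C8 at the reactant end of the path and a charge of -0.28 e on C8 at the transition state.

That leaves the energy, and a careful reader will ask first what any such number refers to. What follows is electronic energy at ωB97M-V/def2-TZVP on geometries from B3LYP-D3(BJ)/def2-SVP in the gas phase wherever nothing else is named, with each barrier counted from the separated molecules. Between the two ends, the step comes with a reaction energy of -39.3 kcal/mol in electronic energy between the separate, relaxed molecules of the two sides at ωB97M-V/def2-TZVP//B3LYP-D3(BJ)/def2-SVP in the gas phase. What is the climb made of? It can be taken apart into the cost of bending each partner and the reward of their contact. In the calculation, the electronic distortion energy of partner A at B3LYP-D3(BJ)/def2-SVP in the gas phase, 12.2 kcal/mol, is smaller than that of partner B, 13.3 kcal/mol. Their contact brings an electronic interaction energy of -17.7 kcal/mol between the two distorted partners at the transition state at B3LYP-D3(BJ)/def2-SVP in the gas phase. The 12.2 kcal/mol of electronic energy to distort partner A, the 13.3 kcal/mol of electronic energy to distort partner B and the electronic interaction energy of -17.7 kcal/mol between them add up to the barrier of 7.8 kcal/mol in electronic energy above the separated molecules at B3LYP-D3(BJ)/def2-SVP in the gas phase.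

What remains is the height that the whole question turned on. The calculation arrives at a barrier of 17.8 kcal/mol in electronic energy above the separated molecules at ωB97M-V/def2-TZVP//B3LYP-D3(BJ)/def2-SVP in the gas phase. The blind forecast of 14.5 kcal/mol for the barrier in electronic energy above the separated molecules at ωB97M-V/def2-TZVP//B3LYP-D3(BJ)/def2-SVP in the gas phase was 3.3 kcal/mol too low.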